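Student: If I put a methyl group instead of a hydrogen on the carbon that gives up methane, what does that do to the barrier?

Let us read the two structures as drawn. The methyl member is `C[C:3](N)(/[CH:7]=[CH:4]\[NH2:8])[CH3:9]` and the hydrogen member is `N[CH:3](/[CH:7]=[CH:4]\[NH2:8])[CH3:9]`. In both, C3 carries an amino group, the methyl carbon C9 and the alkene carbon C7. C7 is doubly bonded to C4, and C4 bears the nitrogen N8 with its hydrogen H8. The one group that varies sits on C3 itself, an atom that gives up a bond. Written out for the methyl member, the reaction is `C[C:3](N)(/[CH:7]=[CH:4]\[NH2:8])[CH3:9]>>[H]/[N:8]=[CH:4]/[CH:7]=[C:3](\C)N.[CH4:9]`. Between reactant and product, C9-H8 forms, N8-H8 breaks and C3-C9 breaks. The products are methane and an imine in which C3-C7 and C4-N8 rise to double bonds and C4-C7 drops to a single bond. The reacting atoms form a ring of six atoms at the transition state.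

What would one expect from the structures alone? A forecaster reasoned that C3 becomes trigonal in the product, and that an added methyl group should stabilise the unsaturation developing there. It also reasoned that four heavy groups press on one another at C3 in the methyl member, and that stretching the bond to C9 should relieve this. The forecaster expected the methyl member to have the lower barrier. The margin should stay limited, it argued, since the group acts at one terminus only.

Before any energy, the convention: the level is B3LYP-D3/TZVP in the gas phase and the energies are given in electronic energy, unless something else is named; a barrier is counted from the reactant as the data set optimised it on its own. The energies are the RGD1 data set's own, at B3LYP-D3/TZVP; the set assigned each saddle point to its reaction with a trained classifier and reports no path followed from any of them at a DFT level; bond orders and charges are ours, at B3LYP-D3(BJ)/def2-SVP on the data set's geometries. On which member comes out beneath the other: the blind forecast that the methyl member would have the lower barrier does not hold: the barrier in electronic energy at B3LYP-D3/TZVP in the gas phase (above the reactant as the data set optimised it on its own) for the hydrogen member, 53.4 kcal/mol, is lower than that for the methyl member, 54.9 kcal/mol. Set side by side, the barrier in electronic energy at B3LYP-D3/TZVP in the gas phase (above the reactant as the data set optimised it on its own) of the methyl member lies 1.5 kcal/mol above that of the hydrogen member. As for the size of the gap, the blind forecast of 2.0 kcal/mol for the gap by which the methyl member would lie below the other, both barriers taken in electronic energy at B3LYP-D3/TZVP in the gas phase (above the reactant as the data set optimised it on its own), came out 3.5 kcal/mol too large.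

Now the two transition states. A word on terms: charges are IAO charges and bond orders are Wiberg bond orders in the IAO basis, at B3LYP-D3(BJ)/def2-SVP on the data set's geometries. The varied group stands on C3. The bond to ask about next is the one from C3 to C9. In the methyl member, at the transition state of the methyl member, C3-C9 is further along than N8-H8, and at the transition state of the methyl member, C9-H8 is less advanced than C3-C9. For the two bonds to H8 there, N8-H8 and C9-H8 are about equally far along at the transition state of the methyl member. Turning to the hydrogen member, at the transition state of the hydrogen member, N8-H8 is less advanced than C9-C3, and at the transition state of the hydrogen member, C9-H8 is less advanced than C9-C3. On the position of the saddle point, the transition state is central in both members.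

Next comes the charge on the substituted carbon: the charge on C3 at the transition state of the methyl member, 0.22 e, is more positive than that at the transition state of the hydrogen member, 0.05 e. For the remaining quantities, the two members are about the same in the mean share of their change in bond order that the three forming and breaking bonds have made, the charge on H8, the charge on N8, the charge on C9 and the synchronicity, all at the transition state. Finally the energy of the step as a whole: the reaction energy in electronic energy at B3LYP-D3/TZVP in the gas phase (between the molecules of the two sides, each as the data set optimised it on its own) for the hydrogen member, 8.8 kcal/mol, and that for the methyl member, 8.3 kcal/mol, are about the same.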